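Start with the groups at the reacting atoms in `O=C1CC[N+:3](=[CH2:8])[N-:4]1.CN(C)C(=O)[C:1]#[CH:9]>>CN(C)C(=O)[C:1]1=[CH:9][N:4]2C(=O)CC[N:3]2[CH2:8]1`: C1 carries a dimethylamide group, C9 a hydrogen, C8 two hydrogens, and N4 a ring carbonyl group. As drawn, from left to right, this step is a 1,3-dipolar cycloaddition of an azomethine imine to an alkyne.

What is the molecule with N3 and N4? It is a five-membered ring of those two nitrogens, the carbonyl carbon and two methylene carbons. N3 bears the formal positive charge and N4 the formal negative charge, and C8 stands outside the ring, double-bonded to N3. And its partner? You have a triple bond between C1 and C9, with C9 at the end of the chain.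

What do you find on the product side? One molecule with two fused five-membered rings. C8-C1 forms and N4-C9 forms. C8-N3 drops to a single bond, and C1-C9, triple on the left, is a double bond on the right. Does any bond go altogether? As drawn, none does. The new ring runs through C1, C9, N4, N3 and C8, and both formal charges are gone.

Electronic energies in the gas phase are used throughout; reaction energies are differences between the separate, relaxed molecules of the two sides; one set of geometries, optimised at B3LYP-D3(BJ)/def2-SVP, serves both levels. From M06-2X/def2-TZVP to ωB97M-V/def2-TZVP this step's reaction energy goes from -59.1 kcal/mol to -61.9 kcal/mol: the reaction energy shifts by -2.8 kcal/mol. For this class (137 counted steps), the shift has a median of -3.2 kcal/mol, eight of ten from -4.0 kcal/mol to -2.5 kcal/mol; this step, one of those counted, lies inside that span. For a further step of this class, its reaction energy at M06-2X/def2-TZVP less 3.2 kcal/mol stands for the one at ωB97M-V/def2-TZVP, give or take 0.8 kcal/mol, as far as that span reaches from the median; the margin tells how well the one level can stand in for the other in this class, not how accurate either is. For this step the rule yields -59.1 kcal/mol less 3.2 kcal/mol, that is -62.3 kcal/mol, where ωB97M-V/def2-TZVP gives -61.9 kcal/mol, a gap of 0.4 kcal/mol, inside the margin.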